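`C/[N+:2]([CH2-:6])=[CH:3]\[C:4](C)=O.c1cc(C[C:1]#[CH:5])co1`

On C3 of `[CH2-:6]/[N+:2](C)=[CH:3]/[C:4](C)=O` sits an acetyl group, and N2 carries a methyl group and links C3 to the methylene end C6. The other partner is a terminal alkyne: C5 bears a hydrogen, and C1 bears a methylene group. In one member that methylene holds a 3-furyl ring, as in `C#CCc1ccoc1`; in the other it holds a trifluoromethoxy group, as in `C#CCOC(F)(F)F`. The reaction of the 3-furyl member is drawn as `C/[N+:2]([CH2-:6])=[CH:3]\[C:4](C)=O.c1cc(C[C:1]#[CH:5])co1>>C[N:2]1[CH2:6][CH:5]=[C:1](Cc2ccoc2)[C@@H:3]1[C:4](C)=O`. The new bonds are C3-C1 and C6-C5. The product holds a five-membered ring. The varied group stands on the methylene next to C1, one atom away from a reacting carbon, and it takes part in neither new bond.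

What should a group in that position do to the barrier? The forecaster reasoned that a methylene spacer would keep either group from conjugation with the triple bond. The influence of each group should be inductive. The forecaster expected the trifluoromethoxy group to pull electron density out of the propargylic position and to make C1 and C5 more receptive to the nucleophilic partner. The forecaster judged that the 3-furyl group would not activate the alkyne. It concluded that the trifluoromethoxy member would have the lower barrier, and it guessed a size for the gap.

What follows is electronic energy at ωB97M-V/def2-TZVP on geometries from B3LYP-D3(BJ)/def2-SVP in the gas phase, with each barrier counted from the separated molecules, wherever nothing else is named. On the direction of the effect, the blind forecast that the trifluoromethoxy member would have the lower barrier holds: the barrier in electronic energy above the separated molecules at ωB97M-V/def2-TZVP//B3LYP-D3(BJ)/def2-SVP in the gas phase for the 3-furyl member, 4.1 kcal/mol, is higher than that for the trifluoromethoxy member, 1.7 kcal/mol. The blind forecast of 1.2 kcal/mol for the gap by which the trifluoromethoxy member would lie below the other, both barriers taken in electronic energy above the separated molecules at ωB97M-V/def2-TZVP//B3LYP-D3(BJ)/def2-SVP in the gas phase, came out 1.2 kcal/mol too small, which counts as a hit. In the calculation, the barrier in electronic energy above the separated molecules at ωB97M-V/def2-TZVP//B3LYP-D3(BJ)/def2-SVP in the gas phase of the 3-furyl member lies 2.4 kcal/mol above that of the trifluoromethoxy member.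

What do the two transition states look like? Charges are IAO charges and bond orders are Wiberg bond orders in the IAO basis, at B3LYP-D3(BJ)/def2-SVP. The varied group stands next to C1. The bond to ask about next is C3-C1, and then C6-C5. The two members are about the same in the share of its change in bond order that C3-C1 has made, the share of its change in bond order that C6-C5 has made, the charge on C3 and the charge on C6, all at the transition state. As for the position along the path, the transition state is early in both members.

What differs sits on the two carbons of the alkyne. On the carbon that bears the methylene, the 3-furyl member has C1 with a charge of -0.05 e at the transition state of the 3-furyl member, and the trifluoromethoxy member has C1 with a charge of -0.07 e at the transition state of the trifluoromethoxy member. Now the terminal carbon: the charge on C5 at the transition state of the 3-furyl member, -0.26 e, is more negative than that at the transition state of the trifluoromethoxy member, -0.23 e.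

Where does the step end? The reaction energy in electronic energy between the separate, relaxed molecules of the two sides at ωB97M-V/def2-TZVP//B3LYP-D3(BJ)/def2-SVP in the gas phase for the trifluoromethoxy member, -79.2 kcal/mol, is lower than that for the 3-furyl member, -77.4 kcal/mol.

A last question is how far the gap hangs on the method. The barrier in electronic energy above the separated molecules at B3LYP-D3(BJ)/def2-SVP in the gas phase for the trifluoromethoxy member, -1.7 kcal/mol, is lower than that for the 3-furyl member, 0.0 kcal/mol.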